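`Br[C:2]#[N+:8][O-:9].[CH2:7]=[O:3]`

A bromine atom sits on C2 and two hydrogens sit on C7 in the reaction as drawn: `Br[C:2]#[N+:8][O-:9].[CH2:7]=[O:3]>>Br[C:2]1=[N:8][O:9][CH2:7][O:3]1`.

The step drawn here, read from left to right, is a 1,3-dipolar cycloaddition of a nitrile oxide to a carbonyl group.

What is each molecule? The left-hand molecule is bromonitrile oxide, `[O-:9][N+:8]#[C:2]Br`. Its chain runs from C2 through N8 to O9, with the bromine on C2. C2 and N8 share a triple bond, N8 carries a formal positive charge, and O9, singly bonded to N8, carries a formal negative charge. The partner is formaldehyde, `[CH2:7]=[O:3]`. C7 and O3 share a double bond, C7 carries the two hydrogens, and O3 has no other neighbour.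

Which atoms meet? The two ends of the chain, C2 and O9, each find an atom of the carbonyl group, and the labels settle the pairing. C2 pairs with the carbonyl oxygen O3, and O9 pairs with the carbonyl carbon C7. Two bonds form: C2-O3 and O9-C7.

What becomes of the multiple bonds? C2-N8 drops to a double bond. O3-C7 drops to a single bond. The formal charges on N8 and O9 are gone from the drawn product.

Which bonds stay as they are? The carbon-bromine bond and the two bonds from C7 to hydrogen stand unchanged on both sides. No atom is lost, and the product holds every atom of the two molecules.

What is new in the product? The structure `Br[C:2]1=[N:8][O:9][CH2:7][O:3]1` holds a five-membered ring, closed by the two new bonds. C2 now bears the bromine, O3 and a double bond to N8, and C7 is a methylene carbon between O9 and O3.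

B3LYP-D3(BJ)/def2-SVP for energies, geometries and harmonic frequencies alike, ideal gases at 298.15 K and 1 atm each; in this class two molecules meet at the saddle point, and barriers count from the separated molecules. From electronic to Gibbs free energy a barrier adds three changes: zero-point energy, thermal enthalpy, and entropy times minus the temperature. The barrier goes from 8.0 kcal/mol in electronic energy to 20.2 kcal/mol in free energy: by +12.2 kcal/mol. The entropy term alone comes to +11.9 kcal/mol: at the saddle point two molecules move as one unit, and free motion has turned into vibration. Four in five of 47 counted reactions of the class show a correction from +12.7 kcal/mol to +14.8 kcal/mol, median +13.7 kcal/mol; here it lies under that range. Among these reactions a correction of +13.7 kcal/mol brought the electronic barrier to the one in free energy, within a margin of 1.1 kcal/mol, in at least four cases in five. For this reaction the sum is 21.7 kcal/mol, the computed barrier 20.2 kcal/mol: a gap of 1.5 kcal/mol, outside the margin.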